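What does the drawing settle before any energy is named? The chloro member is `C/[N+:4]([CH2-:1])=[CH:5]/C.Cl[C:7]#[CH:2]>>C[N:4]1[CH2:1][C:7](Cl)=[CH:2][C@H:5]1C`, and the isopropyl member runs the same way with `[CH:2]#[C:7]C(C)C` in place of `[CH:2]#[C:7]Cl`. In `[CH2-:1]/[N+:4](C)=[CH:5]\C`, C1 is a bare methylene end, C5 carries a methyl group, and N4 between them carries a second methyl group. In the alkyne, C2 carries only hydrogen. Two bonds form, C5-C2 and C1-C7. The chloro product, `C[C@@H:5]1[CH:2]=[C:7](Cl)[CH2:1][N:4]1C`, holds a ring of five atoms. The varied group sits directly on C7, an atom that gains a bond.

What should that group do to the barrier? From the structures one would expect an electron-rich ylide to seek a low accepting orbital on the alkyne. The forecaster reasoned that chloro would withdraw electrons and make C7 a better target for C1. It expected isopropyl to donate weakly and to resist the approach at C7. The forecaster concluded that the chloro member should have the lower barrier. It judged that the electronic factor would outweigh the other and guessed a definite size for the gap.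

Here the level is ωB97M-V/def2-TZVP//B3LYP-D3(BJ)/def2-SVP in the gas phase, energies are told in electronic energy and a barrier is measured from the separated molecules, save where something else is named. The blind forecast that the chloro member would have the lower barrier holds: the barrier in electronic energy above the separated molecules at ωB97M-V/def2-TZVP//B3LYP-D3(BJ)/def2-SVP in the gas phase for the chloro member, 0.6 kcal/mol, is lower than that for the isopropyl member, 2.9 kcal/mol. On the size of the gap, the blind forecast of 3.0 kcal/mol for the gap by which the chloro member would lie below the other, both barriers taken in electronic energy above the separated molecules at ωB97M-V/def2-TZVP//B3LYP-D3(BJ)/def2-SVP in the gas phase, came out 0.7 kcal/mol too large, which counts as a hit. From one member to the other, the barrier in electronic energy above the separated molecules at ωB97M-V/def2-TZVP//B3LYP-D3(BJ)/def2-SVP in the gas phase of the isopropyl member lies 2.3 kcal/mol above that of the chloro member.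

Now the transition state of each member, bond by bond. The varied group sits on C7. The bond to ask about next is C1-C7. In the optimised structures, C1-C7 at the transition state of the chloro member, 2.51 Å, and that bond at the transition state of the isopropyl member, 2.51 Å, are about the same. What of C5-C2, at the alkyne's other carbon? There, C5-C2 at the transition state of the chloro member, 2.68 Å, is longer than that bond at the transition state of the isopropyl member, 2.48 Å. Inside the chloro member, C1-C7 at the transition state of the chloro member, 2.51 Å, is shorter than C5-C2, 2.68 Å.

Lengths are one measure; how far has the bonding come? Bond orders are Wiberg bond orders in the IAO basis, at B3LYP-D3(BJ)/def2-SVP. The two forming bonds have made 16% of their change in bond order on average at the transition state of the chloro member, and the two forming bonds have made 21% of their change in bond order on average at the transition state of the isopropyl member. How do the two bonds stand against each other within a member? C1-C7 and C5-C2 are about equally far along at the transition state of the chloro member, and at the transition state of the isopropyl member, C1-C7 and C5-C2 are about equally far along. How even is the change, taken as one number? The synchronicity at the transition state of the chloro member, 0.89, is smaller than that at the transition state of the isopropyl member, 1.00. Where on the path does that place the saddle point? The transition state is early in both members.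

Where does the step end? In the calculation, the reaction energy in electronic energy between the separate, relaxed molecules of the two sides at ωB97M-V/def2-TZVP//B3LYP-D3(BJ)/def2-SVP in the gas phase for the chloro member, -93.3 kcal/mol, is lower than that for the isopropyl member, -84.5 kcal/mol. Does the order of the barriers hang on the level of the energies? Taken at the geometry's own level, the barrier in electronic energy above the separated molecules at B3LYP-D3(BJ)/def2-SVP in the gas phase for the chloro member, -1.8 kcal/mol, is lower than that for the isopropyl member, 0.3 kcal/mol.

Does the C5-C2 distance at the transition state go along with the barrier here?

In this pair the lower barrier in electronic energy above the separated molecules at ωB97M-V/def2-TZVP//B3LYP-D3(BJ)/def2-SVP in the gas phase goes with the longer C5-C2 distance at the transition state.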